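Exam question: trace the step `C[c:11]1[n:1][cH:7][cH:6][n:4][n:5]1.O=[N+]([O-])/[CH:10]=[CH:9]/C1CC1>>C[C@:11]12[N:1]=[CH:7][C@H:6]([N:4]=[N:5]1)[C@@H:10]([N+](=O)[O-])[C@@H:9]2C1CC1` from the reactant end to the product end and state its barrier.

Two bonds form, C11-C9 and C6-C10, and none breaks. The six-membered ring of the azine `C[c:11]1[n:1][cH:7][cH:6][n:4][n:5]1` runs through C11, N1, C7, C6, N4 and N5, with a methyl group on C11 and a hydrogen on C6. The alkene `O=[N+]([O-])/[CH:10]=[CH:9]/C1CC1` carries the nitro group on C10 and the cyclopropyl group on C9. C11 and C6 lie opposite each other in the ring, so joining them through C9 and C10 gives a bicyclic product with C11 and C6 as bridgeheads. The three bridges between C11 and C6 are then N1 and C7, N5 and N4, and C9 and C10. C9-C10 drops to a single bond. In the ring, C11-N5, N4-C6, C11-N1 and C7-C6 each drop to a single bond, while N5-N4 and N1-C7 each rise to a double bond. C11 then carries the methyl group, N1, N5 and C9; C6 carries its hydrogen, C7, N4 and C10. Each of C9 and C10 keeps one hydrogen, beside the cyclopropyl group and the nitro group respectively.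

The step drawn here, read from left to right, is a Diels-Alder reaction of an azine with an alkene. The path has a single stage.

The level is B3LYP-D3(BJ)/def2-SVP in the gas phase and the energies are given in electronic energy, unless something else is named; a barrier is counted from the complex of the two partners. Bond orders are Wiberg bond orders in the IAO basis.

The atoms to watch along the path are the pairs C11 and C9, and C6 and C10. 27% into the stretch of the path in which the bonds change, the electronic energy at B3LYP-D3(BJ)/def2-SVP in the gas phase stands at 21.5 kcal/mol above the complex of the two partners; C11-C9 is 2.43 Å long (bond order 0.13), C6-C10 is 2.33 Å long (0.15).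

Where along the path does the transition state lie? The transition state lies at 53% of the stretch of the path in which the bonds change. How far have the bond changes come there? Judged by how far the bond changes have come at the transition state, 44% on average (under 40% early, over 60% late), the transition state is central; the per cent of the stretch says where it lies on the way, which is another measure. How high is the barrier? The calculation gives a 28.3 kcal/mol barrier in electronic energy above the complex of the two partners at B3LYP-D3(BJ)/def2-SVP in the gas phase. Beside it stands a 29.6 kcal/mol barrier in electronic energy above the complex of the two partners at ωB97M-V/def2-TZVP//B3LYP-D3(BJ)/def2-SVP in the gas phase.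

The bonds to read again are C11-C9 and C6-C10, now at a point beyond the transition state. 96% into the stretch of the path in which the bonds change, the electronic energy at B3LYP-D3(BJ)/def2-SVP in the gas phase stands at 5.9 kcal/mol above the complex of the two partners; C11-C9 is 1.74 Å long (bond order 0.83), C6-C10 is 1.61 Å long (0.90). At 96% of that stretch the path is not yet at its end: the energy there lies 8.1 kcal/mol above the minimum at the product end of the path. The step has a reaction energy of -2.2 kcal/mol in electronic energy between the minima at the two ends of the path at B3LYP-D3(BJ)/def2-SVP in the gas phase. On the same geometries the more reliable ωB97M-V/def2-TZVP gives this step a reaction energy of -9.4 kcal/mol.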